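`CN1[C:14](C)([CH3:10])[C@H:11]1[CH3:12]>>CN([C:14](C)=[CH2:10])[CH:11]=[CH2:12].[H][H]` is the first reaction and `C[CH2:4][C@H:8](N)[C@@H:1](N)[CH:13]=O>>N/[CH:8]=[CH:1]/N.C[CH2:4][CH:13]=O` the second reaction. Does the gap in barrier between the loss of dihydrogen from the tetramethyl aziridine and the split of the diamino aldehyde into two molecules stay as it is from electronic energy through to free energy, or does it close?

The reactant of the first reaction is a tetramethyl aziridine, a saturated three-membered ring made of one nitrogen and two carbons. The ring carbons are C14 and C11. The nitrogen bears a methyl group, C14 bears two methyl groups, and C11 bears one methyl group and one hydrogen. C10 is the carbon of one of the two methyl groups on C14, and H10 is one of its three hydrogens. C12 is the carbon of the methyl group on C11, and H12 is one of its three hydrogens. C11 is the one centre with a stereo mark in the drawing. Counted off the drawing, the molecule has thirteen bonds to hydrogen, all from carbon, and its one heteroatom is the ring nitrogen.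

Three bonds break in the first reaction, and one forms. C11-C14 breaks: it is the ring bond opposite the nitrogen, and the ring opens there. C10-H10 breaks on one methyl group, and C12-H12 breaks on another. H12-H10 forms, a new bond between the two hydrogens, and they depart as dihydrogen. C12-C11 rises to a double bond, and C14-C10 rises to a double bond. The two bonds from the nitrogen to C11 and C14 stay, and so do the methyl group on the nitrogen and the remaining methyl group on C14. The product is an open-chain tertiary amine. Its nitrogen bears three groups: the methyl group it started with, a vinyl group made of C11 and C12, and an isopropenyl group made of C14, C10 and the remaining methyl carbon. At the end there are two carbon-carbon double bonds on one nitrogen and a free molecule of dihydrogen, neither of which was there at the start. The ring and the stereo mark are gone. Six atoms take part in these changes, H10, H12, C12, C11, C14 and C10, and at the saddle point they form a ring of six atoms.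

The reactant of the second reaction is an open chain with no ring. Its carbons run from a methyl group through C4, C8 and C1 to the formyl carbon C13. C4 is a methylene carbon, and with the methyl group it makes an ethyl group. C8 bears that ethyl group, an amino group and one hydrogen. C1 bears an amino group, one hydrogen and the formyl group. C13 keeps its double bond to oxygen and its hydrogen from start to end. Two centres, C8 and C1, carry stereo marks. The drawing has eight bonds from carbon to hydrogen and four from nitrogen to hydrogen, twelve bonds to hydrogen in all, and three heteroatoms: two nitrogens and one oxygen.

Two bonds break in the second reaction, and one forms. C8-C4 breaks, and the ethyl group comes away from C8. C1-C13 breaks, and the formyl group comes away from C1. C4-C13 forms: the ethyl group and the formyl group join to make one new molecule, propanal. C1-C8 rises to a double bond. The two carbons C1 and C8, each with its amino group and its hydrogen, make up the other product, a diaminoethene drawn with its amino groups trans across the double bond. The two stereo marks are gone. The drawing shows no change at any bond to hydrogen: all twelve are there at the end, six in each product molecule. Four atoms take part, C4, C8, C1 and C13, and at the saddle point they form a ring of four atoms.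

The two drawings have some things in common. Each has one molecule on the left of the arrow and two on the right. In each, a carbon-carbon single bond breaks, a new single bond forms between two atoms that stood apart at the start, and a nitrogen ends up on a carbon-carbon double bond. The differences are many. The first reaction starts from a ring, the second reaction from an open chain. The first reaction cuts one carbon-carbon bond and ends with two new double bonds; the second reaction cuts two carbon-carbon bonds and ends with one. The first reaction has one nitrogen and no oxygen; the second reaction has two nitrogens and an oxygen. The atoms that pair up are two hydrogens in the first reaction and two carbons in the second reaction. The first reaction sheds dihydrogen from a skeleton of six carbons, whereas the second reaction divides its carbons into a piece of three and a piece of two. Read off the two drawings, one or more of the bonds that form or break in the first reaction end at a hydrogen atom, in the second reaction none does; both start from one molecule and end as more than one; the two are paired because their electronic barriers lie within 5.0 kcal/mol, their heavy atoms within three, they share no molecule and are not of one class. All barriers here stand at ωB97M-V/def2-TZVP on geometries from B3LYP-D3(BJ)/def2-SVP in the gas phase; each barrier is counted from the minimum at the reactant end of the path. A frequency calculation at B3LYP-D3(BJ)/def2-SVP gives the zero-point and thermal terms; the temperature is 298.15 K. The barrier of the first reaction, kind by kind, in kcal/mol: 77.5 (electronic energy), 72.1 (with zero-point energy), 71.6 (enthalpy), 72.6 (free energy, harmonic, 1 atm), 72.6 (free energy, low modes after Grimme, 1 M). From electronic energy to free energy, the second reaction's barrier in kcal/mol reads 72.6 (electronic energy), 70.6 (zero-point energy added), 70.1 (enthalpy), 72.5 (free energy, harmonic, 1 atm), 71.6 (free energy, low modes after Grimme, 1 M).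

On the left of the arrow each drawing carries one molecule. Moving the standard state from 1 atm to 1 M leaves both free-energy barriers as they are: in each reaction one species goes in and one saddle point comes out. Apart from the standard state, the last step moves the first reaction's barrier by 0.0 and the second's by -0.9 kcal/mol: the low modes' treatment after Grimme. In electronic energy the first reaction's barrier is the higher by 4.9 kcal/mol; in free energy (low modes after Grimme, 1 M) the two lie within 1.0 kcal/mol of each other: the gap has closed to within that mark. Zero-point energy gives -3.4, the step to enthalpy 0.0, the step to free energy -1.4 and the last step +0.9 kcal/mol to the first reaction's barrier less the second's: in sum -3.9 kcal/mol, from +4.9 kcal/mol in electronic energy to +1.0 kcal/mol in free energy (low modes after Grimme, 1 M); a plus raises the first reaction's barrier against the second's. The largest of the four parts is that of zero-point energy; that step leads in 81 of every 100 pairs of this kind (a hydrogen at the changing bonds in one reaction alone; both from one molecule to more than one) drawn as this one is, computed alike, in which one step leads at all; zero-point energy and the last step pull against each other. Zero-point energy shifts the first reaction's barrier by -5.4 and the second reaction's by -2.0 kcal/mol; 3.4 kcal/mol lies between the two steps, and the lower one is the first reaction's. In the drawn aziridine, C12-H12 sits on the methyl group carried by the ring carbon C11. In the optimised structures, above 2,500 cm-1 the first reaction has thirteen modes in the reactant and eleven at the saddle point, the second twelve and twelve; in both the first count equals the number of bonds to hydrogen atoms; the first reaction has two such modes fewer at its saddle point and two bonds to hydrogen that break, C12-H12 and C10-H10; the second reaction has none fewer and none that breaks. With the stretches of the bonds to hydrogen on one side and everything else on the other, the first reaction's zero-point step has -8.3 from the modes above 2,500 cm-1 and +2.9 kcal/mol from all other modes together, the second's +0.1 and -2.1 kcal/mol: the part of the modes above 2,500 cm-1 is the lower in the first reaction, by 8.4 kcal/mol. For the aziridine and the amino aldehyde as a pair, as in 82 of 100 pairs of this kind, the reaction with a hydrogen among the atoms whose bonds form or break has the lower zero-point step; this share is counted over all pairs of the kind, and asks only which zero-point step is the lower. The modes above 2,500 cm-1 are the stretches of the bonds to hydrogen; in the first reaction the two bonds to hydrogen that break have no such stretch at the saddle point, and these stretches' zero-point energy comes off the barrier; of the 8.4 kcal/mol that the modes above 2,500 cm-1 put between the two zero-point steps, all other modes together take back 5.0 kcal/mol.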